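Take the drawing, `C[C:2](C)=[S+:6][O-:3].Fc1cc(F)cc([C:9]#[CH:8])c1>>C[C:2]1(C)[S:6][O:3][C:9](c2cc(F)cc(F)c2)=[CH:8]1`, and start with what sits on the reacting atoms: two methyl groups on C2, a hydrogen on C8, and on C9 a phenyl ring carrying two fluorines. The step drawn here, read from left to right, is a 1,3-dipolar cycloaddition of a sulfine (a thiocarbonyl oxide) to an alkyne. How close are those fluorines to the reacting atoms? Each stands two ring bonds away from the ring carbon attached to C9. What do you have on the left? Two separate molecules. One is the sulfine `C[C:2](C)=[S+:6][O-:3]`, in which C2 has a double bond to S6, S6 bears a formal plus charge, and O3, bonded to S6, bears a formal minus charge. The other is the aryl alkyne `[CH:8]#[C:9]c1cc(F)cc(F)c1`, with a triple bond between C8 and C9. And on the right? You have one neutral molecule, `C[C:2]1(C)[CH:8]=[C:9](c2cc(F)cc(F)c2)[O:3][S:6]1`, built around a ring of five atoms: three carbons, a sulfur and an oxygen. Follow that ring and you pass C2, S6, O3, C9 and C8, then return to C2. Which bonds are new? C2-C8 forms, joining the carbon with the two methyl groups to the hydrogen-bearing end of the alkyne. O3-C9 forms, joining the oxygen to the end with the aryl ring. Which bonds are gone? No link between two atoms is lost, but C2-S6 drops to a single bond and C8-C9 drops to a double bond. What about the formal charges on S6 and O3? The product has neither of them. Throughout this class two molecules become one; energies, geometries and harmonic frequencies alike come from B3LYP-D3(BJ)/def2-SVP, gas phase; both reaction energies are taken between the separate, relaxed molecules of the two sides, the reactant side's energy being taken off the product side's. For this step the calculation gives a reaction energy of -60.4 kcal/mol in electronic energy and of -56.3 kcal/mol with zero-point energy: its correction is +4.1 kcal/mol. Every vibration keeps some energy even at absolute zero, its zero-point energy; one molecule made from two has more vibrations than the two had together. Across all classes, over 22,029 computed steps in which two molecules become one (none larger than 28 non-hydrogen atoms), +4.5 kcal/mol is the median correction, and from +3.4 kcal/mol to +5.6 kcal/mol lie four in five; a step of an unknown class can go by this: add 4.5 kcal/mol to its electronic reaction energy, give or take 1.1 kcal/mol. That margin comes from the classes counted, most of them cycloadditions, and holds less often outside them. For the 679 steps counted in this class alone the correction has a median of +4.3 kcal/mol and spans +3.8 kcal/mol to +4.8 kcal/mol in four cases of five; this step's own correction lies inside that range. The class's rule gives a further step's reaction energy with zero-point energy as its electronic reaction energy plus 4.3 kcal/mol, give or take 0.5 kcal/mol, that range's farthest reach from its median; the two margins come from how far the corrections scatter; the error of the level itself is in neither. For this step the count of molecules alone leads to -55.9 kcal/mol, the calculation to -56.3 kcal/mol: a gap of 0.4 kcal/mol, inside the count's margin of 1.1 kcal/mol. By the class's median, -60.4 kcal/mol plus 4.3 kcal/mol, the estimate for this step is -56.1 kcal/mol: a gap of 0.2 kcal/mol to the computed -56.3 kcal/mol, inside the class's margin of 0.5 kcal/mol; of the two the class's rule lands nearer. The def2-SVP basis is too small for the bonds of oxidised sulfur. With the geometries unchanged, a better level, ωB97M-V/def2-TZVP, gives this step an electronic reaction energy of -49.1 kcal/mol.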